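`CO[CH:2]=[C:4]=O.FC(F)(F)C=[C:5]=[O:9]`

C2-C5 and C4-O9 have to be made; C2-C4 drops to a single bond and C5-O9 drops to a single bond. Those four are all the bonds that change, and nothing breaks outright. The whole reaction as drawn: `CO[CH:2]=[C:4]=O.FC(F)(F)C=[C:5]=[O:9]>>CO[C@H:2]1[C:4](=O)[O:9]/[C:5]1=C\C(F)(F)F`.

Molecule one is methoxyketene, `CO[CH:2]=[C:4]=O`. C2 is its terminal carbon, carrying one hydrogen and the methoxy group, which is attached through its oxygen. C4 is the central ketene carbon, with C2 on one side and its own oxygen on the other. That oxygen has no label and stays on C4 from start to finish.

Molecule two is trifluoromethylketene, `FC(F)(F)C=[C:5]=[O:9]`. Here the labels are on the other end of the ketene: C5 is the central carbon and O9 is its oxygen. The terminal carbon carries one hydrogen and the trifluoromethyl group. It has no label, and it keeps its double bond to C5 as drawn.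

The product is `CO[C@H:2]1[C:4](=O)[O:9]/[C:5]1=C\C(F)(F)F`. It holds a four-membered ring of three carbons and one oxygen. Going round the ring: C2, then C4, then O9, then C5, and back to C2.

Note where everything ends up. C2 is now a ring carbon with four single bonds, to its hydrogen, the methoxy group, C4 and C5, and it is a stereocentre as drawn. C4 is the ring's carbonyl carbon, still holding its unlabelled oxygen. O9, once a terminal oxygen, is the ring oxygen between C4 and C5, which makes the ring a cyclic ester. C5 carries the double bond that leaves the ring, and the outer carbon of that alkene still has its hydrogen and the trifluoromethyl group. The methoxy group therefore sits directly on the ring, while the trifluoromethyl group stays outside it.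

35 reactions that we have computed ourselves make up a card of this reaction's class: each, as drawn, a [2+2] cycloaddition of two ketenes to a 4-alkylidene beta-lactone (the diketene type), each with a path that joins its two ends; all of them pair two monosubstituted ketenes, have an acceptor group, an alkyl group or a group bound through O, N, S or Se as their varied group, and have 11 to 14 non-hydrogen atoms in all. A barrier counts from the separated molecules; all energies are electronic, at ωB97M-V/def2-TZVP//B3LYP-D3(BJ)/def2-SVP in the gas phase. The card's median barrier is 18.5 kcal/mol, and eight of ten of its barriers lie between 11.2 kcal/mol and 25.5 kcal/mol. Tried on its own members, each left out in turn, the median of the others misses the calculated barrier by 4.8 kcal/mol on the mean; 26% of these estimates lie within two kcal/mol. For this reaction the estimate, the median of the other members, is 18.9 kcal/mol. Its calculated barrier is 11.5 kcal/mol. Among the card's barriers this one lies inside the span that holds eight of ten. The estimate came out 7.4 kcal/mol too high, a miss larger than the card's mean error of 4.8 kcal/mol. At the saddle point, C2-C5 measures 1.63 Å to 1.89 Å in eight of ten of the card's reactions, 1.71 Å by the card's estimate and 1.90 Å in the calculation; C4-O9 measures 2.35 Å to 2.48 Å in eight of ten of the card's reactions, 2.41 Å by the card's estimate and 2.48 Å in the calculation. As judged by how far its bonds have changed, the saddle point is early.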